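The question: given `CC(=O)[N-:3][N+:2](C)=[CH2:9].CNC(=O)[CH:6]=[CH2:5]>>CNC(=O)[C@@H:6]1[N:3](C(C)=O)[N:2](C)[CH2:9][CH2:5]1`, which bonds change in this step, what does the step build, and how high is its barrier across the settings of the calculation?

The bonds to be made are two: C9-C5 forms and N3-C6 forms. In the same step, C9-N2 drops to a single bond and C5-C6 drops to a single bond. Nothing has to break outright.

Take the reactant `[CH2:9]=[N+:2](C)[N-:3]C(C)=O` to see where these changes fall. Its three-atom unit runs from C9, a methylene end, through N2 to N3. N2 carries a methyl group and a formal positive charge, and it is double-bonded to C9. N3 carries a formal negative charge and an acetyl group.

The other reactant, `[CH2:5]=[CH:6]C(=O)NC`, brings two alkene carbons. C5 is the methylene end, and C6 is the inner carbon, which bears the methylamide group.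

Now read the connections off the drawing. The methylene end C9 joins the methylene end C5, and N3 joins C6, the carbon that bears the amide. The two ends of the three-atom unit thus add across the alkene, and the nitrogen-nitrogen link stays in place.

The product `CNC(=O)[C@H:6]1[CH2:5][CH2:9][N:2](C)[N:3]1C(C)=O` carries a five-membered ring with two adjacent nitrogens and no formal charge on any atom. Going round that ring from C6, the path runs through N3, N2, C9 and C5 and back to C6. N3 keeps its acetyl group, N2 keeps its methyl group, and C6 keeps the amide, whose nitrogen still holds its hydrogen and its methyl group. C6 is now a stereocentre, drawn with one configuration. Both carbonyl groups pass through the step untouched.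

The transition state of this step is the exo one, with the methylamide carbonyl group s-trans to the C5-C6 double bond, and the barrier is the height of that saddle point.

Each number in a solvent rests on single points at the gas-phase geometries, in electronic energy at B3LYP-D3(BJ)/def2-SVP, and is set against the gas phase; the barrier is counted from the complex of the two partners; up to 0.5 kcal/mol counts as about the same.

The calculation gives this step a barrier of 10.4 kcal/mol in the gas phase.

The conductor-like model raises the barrier by 0.6 kcal/mol in acetonitrile and raises it by 0.4 kcal/mol in toluene: the second counts as about the same as in the gas phase.

SMD raises the barrier by 0.3 kcal/mol in acetonitrile and raises it by 0.6 kcal/mol in toluene: the first counts as about the same as in the gas phase.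

Which of the two continuum models is used, the conductor-like one or SMD, moves the barrier by no more than 0.5 kcal/mol for either solvent.

The charges are IAO charges.

As drawn, the labelled atoms are C9, N2 and N3 of the one reactant and C5 and C6 of the other; at them C9-C5 forms, N3-C6 forms, C9-N2 drops to a single bond and C5-C6 drops to a single bond.

Signs aside, the labelled atoms bear 0.15 e less charge at the transition state than at the reactant end of the path.

Of every 100 steps computed alike whose labelled atoms bear over 0.10 e less charge, signs aside, at the transition state, acetonitrile in the conductor-like model lowers the barrier in 31, leaves it about the same in 37 and raises it in 32: this step is one of the 32 with the higher barrier; in SMD acetonitrile leaves this step's barrier about the same.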